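The ring of atoms in which the bonds change, at the saddle point of this step, comes from two small molecules: `[H]/N=[CH:5]\C.[H]/N=[C:4](\C)[O:8]C>>C[OH:8].[H]/N=[C:5](C)/[C:4](C)=N/[H]`. The steps of one class all share one pattern of changing bonds between the same elements; in this step a carbon-carbon bond forms, a hydrogen-oxygen bond forms, a carbon-hydrogen bond breaks and a carbon-oxygen bond breaks; the members are steps that start from two molecules, taken from a public data set and computed anew. The sorting looks at the changing bonds and at which of them share an atom, at nothing beyond in the molecules; the members hold up to 10 non-hydrogen atoms.

At the saddle point that ring has four atoms: C4, C5, H5 and O8. The first molecule, `[H]/N=[CH:5]\C`, is a small imine. Its reacting carbon, C5, carries a double bond to a nitrogen bearing hydrogen, a methyl group and the hydrogen H5. The second molecule, `[H]/N=[C:4](\C)[O:8]C`, is a methyl imidate. Its reacting carbon, C4, carries a double bond to a nitrogen bearing hydrogen, a methyl group and the oxygen O8, and O8 bears a methyl group of its own. Two bonds break, C5-H5 and C4-O8. Two bonds form, C4-C5 and O8-H5. The oxygen O8 now bears its methyl group and the former H5, in methanol, `CO`. The new C4-C5 bond makes a chain of four carbons in `[H]/N=[C:5](C)/[C:4](C)=N/[H]`, where C4 and C5 each bear a methyl group and a double bond to a nitrogen bearing hydrogen.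

One level throughout, B3LYP-D3(BJ)/def2-SVP, gas phase, geometries and harmonic frequencies included; in this class two molecules meet at the saddle point; each barrier is taken from the separated molecules. A barrier with zero-point energy is the electronic barrier plus the change in the energy that vibrations retain at absolute zero. -3.8 kcal/mol: that is the correction of this step, whose barrier is 77.1 kcal/mol in electronic energy and 73.3 kcal/mol with zero-point energy. 71 of this class's steps give a median correction of -3.0 kcal/mol; their middle four fifths span -4.0 kcal/mol to -2.1 kcal/mol; the step told here lies inside that range. Taking 3.0 kcal/mol off the electronic barrier of each of these steps gave the one with zero-point energy to within 1.0 kcal/mol in at least four cases in five: the margin to keep. What the median correction gives here, 74.1 kcal/mol, misses the computed 73.3 kcal/mol by 0.8 kcal/mol: inside the margin. On the same geometries the more reliable ωB97M-V/def2-TZVP gives this step an electronic barrier of 84.3 kcal/mol.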